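Exam question: in the reaction `O=[C:4]([CH:3]=[N+:1]=[N-:6])[CH2:7]c1ccco1>>[N:6]#[N:1].O=[C:4]=[CH:3][CH2:7]c1ccco1`, which bonds change, between which labelled atoms, and what does each reacting atom bear in the products?

The reactant `[N-:6]=[N+:1]=[CH:3][C:4](=O)[CH2:7]c1ccco1` holds a diazo group directly beside a ketone. C3 carries one hydrogen and stands between the diazo group and the carbonyl carbon C4. Within the diazo group, C3 is double-bonded to N1, which bears a formal positive charge, and N1 is double-bonded to the terminal nitrogen N6, which bears a formal negative charge. C4 has three neighbours: the carbonyl oxygen, C3 and the methylene carbon C7. C7 carries two hydrogens and is also bonded to a furan ring, a five-membered ring of four carbons and one oxygen, at the ring carbon next to the ring oxygen. The products are `N#N`, which is dinitrogen, and `O=C=CCc1ccco1`, which is a ketene.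

As drawn, from left to right, this step is a Wolff rearrangement.

Two bonds break, one new bond forms and two bonds rise in order. C3-N1 breaks, and N1 and N6 leave as one neutral molecule. N1-N6 rises to a triple bond, and both formal charges are gone. C7-C4 breaks, and the new bond C7-C3 forms, so the methylene carbon with its furan ring now stands on C3. C4-C3 rises to a double bond. C4 now bears two double bonds, one to the oxygen and one to C3, and C3 bears its hydrogen, C4 and C7. The furan ring, the carbonyl oxygen and the hydrogens on C3 and C7 keep their bonds as drawn.

Counted from the reactant at its lowest located minimum; in this class one molecule passes through the saddle point; all at B3LYP-D3(BJ)/def2-SVP, geometries and harmonic frequencies too, as an ideal gas at 298.15 K and 1 atm. A Gibbs free energy of activation adds to the electronic barrier the changes in zero-point energy, thermal enthalpy and, times minus the temperature, entropy. A correction of -4.3 kcal/mol leads from 43.9 kcal/mol in electronic energy to 39.6 kcal/mol in free energy. The entropy term alone comes to -1.4 kcal/mol: a single molecule keeps its translation and nearly all its rotation on the way to the saddle point. 104 reactions of the class are counted: their median correction is -4.9 kcal/mol, and four of five run from -5.6 kcal/mol to -3.6 kcal/mol; here it lies inside that range. For a further reaction of the class: its electronic barrier less 4.9 kcal/mol, margin 1.3 kcal/mol: enough in at least four of five counted reactions. For this reaction the median correction gives 39.0 kcal/mol, the computed barrier 39.6 kcal/mol: a gap of 0.6 kcal/mol, inside the margin. B3LYP-D3(BJ)/def2-SVP puts this step's electronic barrier too high: on the same geometries ωB97M-V/def2-TZVP gives 35.9 kcal/mol.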